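Trust nothing yet; read the drawing atom by atom: `F[C:3]F.CO[C:9]1=[CH:4]CCCC1=O>>CO[C@:9]12C(=O)CCC[C@H:4]1[C:3]2(F)F`

On the left, C3 stands alone with two fluorine atoms on it and no other bonds. The other molecule holds a ring of six carbon atoms. C9 is the ring carbon with the methoxy group, and the ketone carbon stands directly beside it. C4, the other end of the double bond, carries one hydrogen, and three methylene groups link it round the ring to the ketone carbon. The two ends of the double bond therefore differ: C9 has no hydrogen and C4 has one.

On the right, C3 is bonded to both C9 and C4, and both fluorine atoms stay on it. The methoxy group stays on C9, and the hydrogen stays on C4. The product carries a three-membered ring fused to the six-membered ring. The drawing asks for two new bonds: C3-C9 forms and C3-C4 forms, in the same step, and C9-C4 drops to a single bond.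

As drawn, from left to right, this step is an addition of a singlet carbene to an alkene (cyclopropanation).

The drawing shows two ends and nothing between them, so every claim about the way across has to come from the calculation. Unless something else is named, an energy here is an electronic energy at B3LYP-D3(BJ)/def2-SVP in the gas phase, and a barrier is counted from the complex of the two partners. By bond order is meant the Wiberg bond order in the IAO basis, by charge the IAO charge.

How far is C3 from C9, and how far from C4, in the opening stretch? 3% into the stretch of the path in which the bonds change, the electronic energy at B3LYP-D3(BJ)/def2-SVP in the gas phase stands at 1.3 kcal/mol above the complex of the two partners; C3-C9 is 2.84 Å long (bond order 0.07), C3-C4 is 2.52 Å long (0.12).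

Now the saddle point. Where does the transition state lie? The transition state comes at 33% of the stretch of the path in which the bonds change. For that saddle point the calculation gives a barrier of 3.8 kcal/mol in electronic energy above the complex of the two partners at B3LYP-D3(BJ)/def2-SVP in the gas phase. Beside it stands a barrier of 9.2 kcal/mol in electronic energy above the complex of the two partners at ωB97M-V/def2-TZVP//B3LYP-D3(BJ)/def2-SVP in the gas phase.

How far have the bond changes come there? Judged by how far the bond changes have come at the transition state, 31% on average (under 40% early, over 60% late), the transition state is early; the per cent of the stretch says where it lies on the way, which is another measure. Is C3-C4 or C3-C9 the further along at that point? C3-C4 is further along than C3-C9 at the transition state.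

And over the whole path, do C3-C4 and C3-C9 change together, or one after the other? Along the path C3-C4 changes before C3-C9. The path has a single stage.

At what points is each of these two bonds half changed? C3-C4 is half changed at 37% of the stretch of the path in which the bonds change. C3-C9 is half changed at 69% of that stretch.

How long are C3-C9 and C3-C4 towards the close of the stretch? 96% into the stretch of the path in which the bonds change, the electronic energy at B3LYP-D3(BJ)/def2-SVP in the gas phase stands at 31.9 kcal/mol below the complex of the two partners; C3-C9 is 1.72 Å long (bond order 0.74), C3-C4 is 1.47 Å long (0.99). At 96% of that stretch the path is not yet at its end: the energy there lies 10.4 kcal/mol above the minimum at the product end of the path. The calculation finds a reaction energy of -42.3 kcal/mol in electronic energy between the minima at the two ends of the path at B3LYP-D3(BJ)/def2-SVP in the gas phase.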